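Reading the bonds to make and break off `CS[C:8](=[S:9])[O:7][CH2:1][CH2:5]c1ccccc1F>>CS[C:8]([SH:9])=[O:7].Fc1ccccc1[CH:5]=[CH2:1]`: H5-S9 forms, H5-C5 breaks, C1-O7 breaks. As drawn, from left to right, this step is a Chugaev elimination.

Now the left side, atom by atom. The reactant `CS[C:8](=[S:9])[O:7][CH2:1][CH2:5]c1ccccc1F` is one molecule, and nothing else comes in: every change on the list happens inside it. C8 is the thiocarbonyl carbon, and it carries three groups: the double bond to S9, the single bond to O7, and a methylthio group. O7 links C8 to a two-carbon chain. In that chain C1 is the methylene bound to O7, and C5 is the methylene bound to the aromatic ring. The ring is a benzene ring with a fluorine on the carbon next to the one that holds C5. H5 is one of the two hydrogens on C5. Neither the fluorine nor the methylthio group is among the reacting atoms.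

Now the changes around the chain. S9 is the atom that takes up H5, and C5 is the carbon that gives it away. O7 parts from C1 but stays on C8. O7-C8 rises to a double bond, and C8-S9 drops to a single bond. C5-C1 rises to a double bond. At the transition state H5, C5, C1, O7, C8 and S9 form a ring of six atoms.

One molecule gives two. In `CS[C:8](=[O:7])[SH:9]`, S9 now bears the former H5 as a thiol group, and C8 still bears the methylthio group. In `[CH2:1]=[CH:5]c1ccccc1F`, C5 bears the fluorinated ring and one hydrogen, and C1 is a terminal methylene.

Counted from the reactant at its lowest located minimum: electronic energies, gas phase, geometries from B3LYP-D3(BJ)/def2-SVP throughout. +5.5 kcal/mol: by so much this step's barrier moves from B3LYP-D3(BJ)/def2-SVP, 40.2 kcal/mol, to ωB97M-V/def2-TZVP, 45.7 kcal/mol. Its class, 105 steps computed alike, has a median of +6.2 kcal/mol for that change, with eight of ten from +5.3 kcal/mol to +7.5 kcal/mol: this step lies inside that span. For a next step of this class computed alike: add the class's median to the barrier at B3LYP-D3(BJ)/def2-SVP and allow for 1.3 kcal/mol: in eight of ten or more of these steps the sum lay that near the barrier at ωB97M-V/def2-TZVP. On this step itself 40.2 kcal/mol with the median added gives 46.4 kcal/mol, 0.7 kcal/mol from the 45.7 kcal/mol at ωB97M-V/def2-TZVP: within that allowance; without the median added the miss is 5.5 kcal/mol; this step is one of the 105 steps counted.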